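`COC(=O)[C:3]([C:2](C)=[CH2:6])=[CH2:5].FC(F)C[CH:9]=[O:7]`

What changes in this ring closure when the methoxycarbonyl group on C3 is replaced by a methoxy group?

Let us start with the drawing. Here is the methoxycarbonyl member as drawn: `COC(=O)[C:3]([C:2](C)=[CH2:6])=[CH2:5].FC(F)C[CH:9]=[O:7]>>COC(=O)[C:3]1=[C:2](C)[CH2:6][O:7][C@@H:9](CC(F)F)[CH2:5]1`. The methoxy member has the diene `[CH2:6]=[C:2](C)[C:3](=[CH2:5])OC` and the same aldehyde, `[O:7]=[CH:9]CC(F)F`. The varied group sits on C3. C3 forms no new bond to another atom, and it stands next to C5, a reacting end of the diene. C2 bears a methyl group in both members, and the aldehyde carbon C9 carries a chain that ends in a difluoromethyl group. C5-C9 forms, C6-O7 forms, and a ring of six atoms closes. In the same step C3-C2 rises to a double bond. C5-C3 drops to a single bond, C2-C6 drops to a single bond, and C9-O7 drops to a single bond.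

From the structures alone, the forecaster reasoned that the diene would have to supply electrons to the aldehyde. It reasoned that a methoxy group on C3 would raise the filled frontier orbital of the diene and concentrate density on C5. The forecaster expected the ester group in that place to drain density from C5 and to widen the orbital gap. The forecaster concluded that the methoxy member would have the lower barrier and guessed a value for the gap.

Energies are given in electronic energy at ωB97M-V/def2-TZVP//B3LYP-D3(BJ)/def2-SVP in the gas phase and a barrier is counted from the separated molecules, unless something else is named. The blind forecast that the methoxy member would have the lower barrier holds: the barrier in electronic energy above the separated molecules at ωB97M-V/def2-TZVP//B3LYP-D3(BJ)/def2-SVP in the gas phase for the methoxy member, 20.6 kcal/mol, is lower than that for the methoxycarbonyl member, 22.7 kcal/mol. On the size of the gap, the blind forecast of 5.0 kcal/mol for the gap by which the methoxy member would lie below the other, both barriers taken in electronic energy above the separated molecules at ωB97M-V/def2-TZVP//B3LYP-D3(BJ)/def2-SVP in the gas phase, came out 2.9 kcal/mol too large. In the calculation, the barrier in electronic energy above the separated molecules at ωB97M-V/def2-TZVP//B3LYP-D3(BJ)/def2-SVP in the gas phase of the methoxycarbonyl member lies 2.1 kcal/mol above that of the methoxy member.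

Now the transition states. C5 is joined to C3, and the next bond to ask about is C5-C9. C5-C9 at the transition state of the methoxycarbonyl member, 1.99 Å, is longer than that bond at the transition state of the methoxy member, 1.90 Å. The other forming bond is C6-O7. C6-O7 at the transition state of the methoxy member, 2.23 Å, is longer than that bond at the transition state of the methoxycarbonyl member, 2.11 Å.

Bond orders are Wiberg bond orders in the IAO basis, at B3LYP-D3(BJ)/def2-SVP. At the transition state of the methoxycarbonyl member, C5-C9 is further along than C6-O7, and at the transition state of the methoxy member, C5-C9 is further along than C6-O7. How evenly do the two bonds change? The synchronicity at the transition state of the methoxy member, 0.63, is smaller than that at the transition state of the methoxycarbonyl member, 0.80. The mean share of their change in bond order that the two forming bonds have made at the transition state of the methoxy member, 41%, and that at the transition state of the methoxycarbonyl member, 41%, are about the same, and the transition state is central in both members.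

Where does the step end? The reaction energy in electronic energy between the separate, relaxed molecules of the two sides at ωB97M-V/def2-TZVP//B3LYP-D3(BJ)/def2-SVP in the gas phase for the methoxy member, -27.6 kcal/mol, is higher than that for the methoxycarbonyl member, -35.5 kcal/mol.

One more pair of barriers stands beside these. The barrier in electronic energy above the separated molecules at B3LYP-D3(BJ)/def2-SVP in the gas phase for the methoxy member, 14.9 kcal/mol, and that for the methoxycarbonyl member, 14.5 kcal/mol, are about the same.

Does the barrier go along with the C5-C9 distance at the transition state in this pair?

In this pair the lower barrier in electronic energy above the separated molecules at ωB97M-V/def2-TZVP//B3LYP-D3(BJ)/def2-SVP in the gas phase goes with the shorter C5-C9 distance at the transition state.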